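Which bonds have to be made and broken in `[C@@H](C)(CC)c1ccc(OCCOc2c(Cl)cc(cc2[CH:7]=[O:8])Cl)cc1.O1C[CH:5]=[C:2]([N:9]2[C@@H](CCC2)[C:11](=O)[OH:6])CC1>>O(c1c(cc(cc1Cl)Cl)[C@H:7]([OH:8])[C@H:5]1/[C:2](=[N+:9]2\CCC[C@H]2[C:11]([O-:6])=O)CCOC1)CCOc1ccc([C@@H](CC)C)cc1`? C7-C5 forms, O8-H6 forms and H6-O6 breaks. In the reactants, H6 sits on O6 of the acid group and C7 carries O8 as an aldehyde group. In the product, the former H6 sits on O8 and C7 is bonded to C5. C2-C5 falls to a single bond, N9-C2 becomes a double bond, and C7-O8 becomes single. The product carries a formal positive charge on N9 and a formal negative charge on O6.

What happens here is an addition of a proline enamine to an aldehyde.

How high is the barrier of this step? You can quote one saddle point in several ways, so ask two things of every number: which kind of energy is it, and what is it counted from?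

First the ground rules: energies are gas-phase electronic energy, counted from the separated molecules, except where stated. The origin of the geometries and energies is a neural network potential named OrbMol v2.

What do you get on that footing? The saddle point stands at a barrier that comes to 4.9 kcal/mol in electronic energy above the separate molecules. The barrier is that of a single starting conformer.

And in free energy? The treatment of low modes after Grimme gives each vibration an entropy between that of a harmonic oscillator and that of a free rotor, closer to the rotor the softer the vibration, while zero-point energy and enthalpy stay harmonic. Free energy (1 atm, 298 K, low modes after Grimme) in place of electronic energy raises the barrier counted from the separate molecules by 16.6 kcal/mol. Where does that leave you? With a barrier that comes to 21.5 kcal/mol in free energy above the isolated molecules.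

So far the two reactants have counted as separate molecules. What if you count from the pair they form when they lie together? In electronic energy, you then have a barrier that comes to 18.1 kcal/mol in electronic energy above the partners' complex. The electronic barrier is 13.2 kcal/mol higher from the two partners' complex than from the separate molecules. In free energy, that count gives a barrier that comes to 18.6 kcal/mol in free energy above the partners' complex.

Where does the step lead? This step has a reaction energy of 0.8 kcal/mol in electronic energy from one end of the path to the other (a count that starts at the reactant complex). The potential stands in for ωB97M-V/def2-TZVPD. The energy of the saddle point was lowered by three tenths of a kcal/mol, a correction fitted to DFT on steps of this kind. Electronic energies hold no zero-point energy, while a hydrogen moves in this step.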